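We begin with the bonds, and we put the coumarin ketone and the ruthenium pincer hydride up on the board together: `O=c1oc2ccc(CCl)cc2cc1[C:6](Cc1ccccc1)=[O:4].[RuH2:3]<-1<-2(<-[P](CC[NH:1]1CC[P]2(C)C)(C)C)<-[C-]#[O+]>>O=c1oc2ccc(CCl)cc2cc1[C@@H:6](Cc1ccccc1)[O-:4].[RuH+:3]<-1<-2(<-[C-]#[O+])<-[NH:1](CC[P]2(C)C)CC[P]1(C)C`

By the drawing, C6-H3 forms while Ru3-H3 breaks. What happens here is the shift of a hydride from a pincer complex of ruthenium to a carbonyl group, as far as the ion pair. In the drawing an arrow marks a bond for which the ligand gives both electrons. Both geometries and energies come from a neural network potential, OrbMol v2.

Now we read the metal. In the starting complex Ru3 holds carbon monoxide and an amine pincer with two dimethylphosphino arms. Ru3 also holds H3 and a further hydride, and N1 carries H1. In the drawing of the end, N1, the phosphorus arms, the carbon monoxide and the further hydride all stay on Ru3, and the metal complex has become a cation.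

Then we read the other partner. C6 bears O4, a benzyl group and the coumarin, a lactone ring fused to a benzene ring that carries a chloromethyl group. In the drawing of the end, C6 also carries the former H3 and O4 has become an alkoxide with a negative charge.

The drawing leaves us some questions. Do the partners meet before H3 moves? How far has H3 travelled at the saddle point, and what is H1 doing meanwhile? Does H3 part from Ru3 entirely, and do the ions drift apart?

We take the points in order. The two molecules lie together as one complex at the start. No bond lengths are given for the start and the end, as too few were checked.

Next we look at the moving hydrogen. C6-H3 measures 1.70 Å in the transition state, and Ru3-H3 is 1.73 Å at the saddle. We add the angle it makes between metal and carbon. At the transition state the angle Ru3-H3-C6 comes to 144°.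

Now we turn to the amine hydrogen and the carbonyl oxygen. O4···H1 is 1.92 Å at the transition state, and at the transition state N1-H1 stands at 1.03 Å. The angle N1-H1-O4 measures 157° at the saddle. We complete the picture with the carbonyl bond and the pincer nitrogen. O4-C6 measures 1.24 Å in the transition structure, and Ru3-N1 is 2.19 Å at the saddle point.

We move on to the last drawing. The drawing omits it, but at the end H3 is still held by Ru3 as well. At the end H1 is still on N1 and holds O4, and the two ions lie together as a pair.

We turn to the energies. OrbMol v2 imitates ωB97M-V/def2-TZVPD; a small network taught at that level on like steps corrected its electronic energies. Electronic energies hold no zero-point energy, while a hydrogen moves in this step. The scale is gas-phase electronic energy, from the starting minimum. We write down a 2.5 kcal/mol barrier. One arrangement and conformer of the partners was followed, and a lower one is not ruled out. The step ends 5.2 kcal/mol below its start, and we note 7.7 kcal/mol for the reverse step. One barrier of the step, forward or back, is near the error of the method.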